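`C[C@H:8]1[CH:3]=[C:1](F)[CH2:2][O:6][C:7]1=O>>C/[CH:8]=[CH:3]/[C:1](F)=[CH2:2].O=[C:7]=[O:6]`

`C[C@@H:8]1[CH:3]=[C:1](C(F)(F)F)[CH2:2][O:6][C:7]1=O>>C/[CH:8]=[CH:3]/[C:1](C(F)(F)F)=[CH2:2].O=[C:7]=[O:6]`

Read from left to right, both reactions drawn here are of one class: each is a retro-hetero-Diels-Alder loss of carbon dioxide from a 3,6-dihydro-2-pyranone to a diene.

The fluoro member carries a fluorine atom on C1 where the trifluoromethyl member carries a trifluoromethyl group. In both members the reactant is a six-membered ring of C8, C3, C1, C2, O6 and C7: a cyclic ester in which the carbonyl carbon C7 is bonded to the ring oxygen O6. C8 bears a methyl group and a hydrogen, C3 bears one hydrogen and a double bond to C1, and C2 is a methylene group between C1 and O6. Two bonds break in the reaction, C8-C7 and C2-O6. C8-C3 rises to a double bond, C1-C2 rises to a double bond, O6-C7 rises to a double bond, and C3-C1 drops to a single bond. The changed group stands on C1, an atom that keeps all its neighbours and loses no bond. C1 is next to C2, which loses its bond to O6, and next to C3, which is bonded to C8. The products are carbon dioxide, built from C7, O6 and the carbonyl oxygen, and an open-chain diene with a methylene end at C2, the changed group on C1 and the methyl group on C8.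

Electronic energy and the gas phase apply to every barrier here; for either member a barrier is the height above the reactant at its lowest located minimum; gaps of 1.0 kcal/mol or less are left uncalled; one set of geometries, from B3LYP-D3(BJ)/def2-SVP, serves both levels.

At M06-2X/def2-TZVP the barrier is 48.1 kcal/mol for the fluoro member and 46.5 kcal/mol for the trifluoromethyl member; between the two lies a gap of 1.6 kcal/mol, the trifluoromethyl member being the lower.

The fluoro member comes to a barrier of 46.8 kcal/mol at ωB97M-V/def2-TZVP, the trifluoromethyl member to one of 45.4 kcal/mol; between the two lies a gap of 1.4 kcal/mol, the trifluoromethyl member being the lower.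

The change from M06-2X/def2-TZVP to ωB97M-V/def2-TZVP moves the fluoro member's barrier by -1.3 kcal/mol and the trifluoromethyl member's by -1.1 kcal/mol: the gap (the trifluoromethyl member's barrier less the fluoro member's) goes from -1.6 kcal/mol to -1.4 kcal/mol and so moves by 0.2 kcal/mol.

Among 387 counted pairs that 306 reactions of the class form, a single barrier moves by a median of 1.5 kcal/mol, the gap of a pair by a median of 0.2 kcal/mol, signs left aside; eight of ten gaps stay within 0.4 kcal/mol; where the gap is called at M06-2X/def2-TZVP, in 255 pairs, the order holds at ωB97M-V/def2-TZVP in 243, turns in none and is too close to call in 12; this pair is among those counted.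

As for a further pair of this class, take the gap at M06-2X/def2-TZVP as the estimate of the gap at ωB97M-V/def2-TZVP, usually to within 0.4 kcal/mol; the barriers themselves move at least twice as far: 1.5 kcal/mol in the median against 0.2 kcal/mol; these numbers are on the change of level alone, not on how true either level is.

This pair's gap moves by 0.2 kcal/mol, within the allowance of 0.4 kcal/mol; and the order stands: the lower barrier is the trifluoromethyl member's at M06-2X/def2-TZVP and at ωB97M-V/def2-TZVP.

How often such an estimate holds was counted on some computed cases of the class; for further cases it may hold less often.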